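`C1CC([C@@H:5]([O:1][CH:2]=[CH2:6])[CH:9]=[CH2:4])C1`

Student: If I quote a barrier for this rearrangement, how far does the number depend on the level named beside it?

Tutor: Begin with what has to happen to the bonds. C6-C4 forms, and O1-C5 breaks. You can read both off the labelled reaction, `C1CC([C@@H:5]([O:1][CH:2]=[CH2:6])[CH:9]=[CH2:4])C1>>C1CC(/[CH:5]=[CH:9]\[CH2:4][CH2:6][CH:2]=[O:1])C1`. In the reactant `[CH2:6]=[CH:2][O:1][C@@H:5]([CH:9]=[CH2:4])C1CCC1`, O1 links the vinyl group, C2 and C6, to C5, and C5 also carries the second vinyl group, C9 and C4, as well as a cyclobutyl ring that takes no part. The two methylene ends, C6 and C4, are the atoms that become joined. Around them the drawn bonds shift: C2-O1 rises to a double bond, giving the aldehyde of `[O:1]=[CH:2][CH2:6][CH2:4]/[CH:9]=[CH:5]\C1CCC1`, and C5-C9 rises to a double bond. C6-C2 drops to a single bond, and C9-C4 drops to a single bond. At the saddle point the reacting atoms O1, C2, C6, C4, C9 and C5 form a ring of six atoms, in the chair shape.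

Now the energies need a convention, and here it is: the level is B3LYP-D3(BJ)/def2-SVP in the gas phase and the energies are given in electronic energy, unless something else is named; a barrier is counted from the reactant at its lowest located minimum. How high is the climb to that chair, and what does the reaction energy come to? The optimised structures yield a barrier of 26.7 kcal/mol in electronic energy above the reactant at its lowest located minimum at B3LYP-D3(BJ)/def2-SVP in the gas phase. Across the step the calculation finds a reaction energy in electronic energy between the separate, relaxed molecules of the two sides at B3LYP-D3(BJ)/def2-SVP in the gas phase that comes to -16.4 kcal/mol.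

What do the other levels give when the saddle point and the minima on both sides are kept as optimised? Take the one with the same basis set. Single points there lead to a barrier of 29.0 kcal/mol in electronic energy above the reactant at its lowest located minimum at B3LYP/def2-SVP//B3LYP-D3(BJ)/def2-SVP in the gas phase. Against the geometry's own level, going from B3LYP-D3(BJ)/def2-SVP to B3LYP/def2-SVP//B3LYP-D3(BJ)/def2-SVP, in electronic energy in the gas phase, raises the barrier, counted from the reactant at its lowest located minimum, by 2.3 kcal/mol. For the whole step it has a reaction energy in electronic energy between the separate, relaxed molecules of the two sides at B3LYP/def2-SVP//B3LYP-D3(BJ)/def2-SVP in the gas phase that comes to -18.0 kcal/mol.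

Then comes the remaining level. Its answer for the step as a whole is a reaction energy in electronic energy between the separate, relaxed molecules of the two sides at ωB97X-D/6-311+G(d,p)//B3LYP-D3(BJ)/def2-SVP in the gas phase that comes to -18.2 kcal/mol. For the climb it returns a barrier of 31.9 kcal/mol in electronic energy above the reactant at its lowest located minimum at ωB97X-D/6-311+G(d,p)//B3LYP-D3(BJ)/def2-SVP in the gas phase. As for the shift, going from B3LYP-D3(BJ)/def2-SVP to ωB97X-D/6-311+G(d,p)//B3LYP-D3(BJ)/def2-SVP, in electronic energy in the gas phase, raises the barrier, counted from the reactant at its lowest located minimum, by 5.2 kcal/mol.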